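Which bonds have to change in `CC(C)[C:8]#[N+:5][O-:9].CS[C:7](C)=[CH2:1]>>CS[C@@:7]1(C)[O:9][N:5]=[C:8](C(C)C)[CH2:1]1`, and how high is the barrier for it?

Let us begin with the bonds that have to be made: C8-C1 forms and O9-C7 forms. Those are the two new bonds, and no bond breaks outright as drawn. Two drawn bonds lose order: C8-N5, a triple bond on the left-hand side, drops to a double bond, and C1-C7 drops to a single bond.

Now read each partner in turn. The left-hand one is a nitrile oxide: C8 carries an isopropyl group and is triple-bonded to N5, N5 bears a formal plus charge, and O9, attached to N5, bears a formal minus charge. The other partner is an alkene: its methylene end, C1, is double-bonded to C7, and C7 carries a methyl group and a methylthio group.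

Next, connect the ends. C8 and O9 are the two ends of the chain C8, N5, O9, while C1 and C7 are the two ends of the double bond, so a ring closes when the ends are tied to each other. The product has a five-membered ring that runs C7, O9, N5, C8, C1 and back to C7. In that ring N5 has a double bond to C8 and a single bond to O9, and the formal charges of the left-hand partner are gone.

Look at the orientation as well. O9 ends up on C7, the carbon with the methyl and methylthio groups, and C8 ends up on the methylene carbon C1, which stands in the ring between C8 and C7. The isopropyl group stays on C8. C7 now holds four different groups, and the product is drawn with a defined configuration there.

At the saddle point the reacting atoms form a ring of five atoms, three from the nitrile oxide and two from the alkene. So how high is the pass?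

Energies are electronic, at B3LYP-D3(BJ)/def2-SVP; the barrier is counted from the complex of the two partners; each number in a solvent rests on single points at the gas-phase geometries and is set against the gas phase; 0.5 kcal/mol or less counts as about the same. Over this saddle point the calculation gives a barrier of 16.3 kcal/mol in the gas phase. The conductor-like model lowers the barrier by 0.2 kcal/mol in acetonitrile and lowers it by 0.1 kcal/mol in toluene: both count as about the same as in the gas phase. SMD lowers the barrier by 0.5 kcal/mol in acetonitrile and lowers it by 0.2 kcal/mol in toluene: both count as about the same as in the gas phase. Which of the two continuum models is used, the conductor-like one or SMD, moves the barrier by no more than 0.5 kcal/mol for either solvent. By charge is meant the IAO charge. The labelled atoms are C1, C7, C8, N5 and O9, the atoms of the drawn ring, where C8-C1 and O9-C7 form, C8-N5 drops to a double bond and C1-C7 drops to a single bond. The labelled atoms bear 0.14 e less charge, whatever its sign, at the transition state than at the reactant end of the path. In every 100 steps computed alike whose labelled atoms bear over 0.10 e less charge, signs aside, at the transition state, acetonitrile in the conductor-like model lowers the barrier in 31, raises it in 33 and leaves it about the same in 36: this step belongs to the 36 with about the same barrier; in SMD acetonitrile leaves this step's barrier about the same.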